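Both partners carry a cyanomethyl group, and in each of them the group stands on a reacting atom. In the azide `N#CC[N:5]=[N+:6]=[N-:1]` it is bonded to N5, one end of the chain N5, N6, N1. N6 bears the formal positive charge, and N1, at the free end of the chain, bears the formal negative charge. In the alkene `N#CC[C:7]1=[CH:9]CCCC1` the same group is bonded to C7, one carbon of the double bond C7-C9, and that double bond lies in a six-membered ring. C7 thus carries no hydrogen: besides C9, its neighbours are the cyanomethyl group and a ring methylene. C9 carries one hydrogen and a ring methylene.

The reaction as drawn is `N#CC[N:5]=[N+:6]=[N-:1].N#CC[C:7]1=[CH:9]CCCC1>>N#CC[N:5]1[N:6]=[N:1][C@@H:9]2CCCC[C@:7]12CC#N`. The step drawn here, read from left to right, is a 1,3-dipolar cycloaddition of an azide to an alkene.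

Two bonds form, N5-C7 and N1-C9. The nitrogen that bears the cyanomethyl group binds the carbon that bears the other cyanomethyl group, and the free end of the azide binds the carbon with the hydrogen. In the drawing, C7-C9 drops to a single bond and N5-N6 drops to a single bond. The product `N#CCN1N=N[C@@H]2CCCC[C@@]21CC#N` holds a five-membered ring with three adjacent nitrogens, fused to the six-membered carbon ring, and it carries no formal charge. Its two cyanomethyl groups stand on neighbouring atoms of the new ring.

For the energies that come now, unless something else is named, barriers are counted from the complex of the two partners and given in electronic energy, in the gas phase, at B3LYP-D3(BJ)/def2-SVP. Likewise, bond orders are Wiberg bond orders in the IAO basis and charges are IAO charges. Along the path the bonds change in one stage.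

Where does the transition state lie? The transition state is reached at 44% of the stretch of the path in which the bonds change. The atoms to look at there are N5 and C7, and N1 and C9. At 44% of the stretch of the path in which the bonds change, the electronic energy at B3LYP-D3(BJ)/def2-SVP in the gas phase is 21.8 kcal/mol above the complex of the two partners, with N5-C7 at 2.17 Å (bond order 0.31), N1-C9 at 2.07 Å (0.41).

How high is the barrier? The calculation finds a barrier that comes to 21.8 kcal/mol in electronic energy above the complex of the two partners at B3LYP-D3(BJ)/def2-SVP in the gas phase. Beside it stands a barrier that comes to 26.2 kcal/mol in electronic energy above the complex of the two partners at ωB97M-V/def2-TZVP//B3LYP-D3(BJ)/def2-SVP in the gas phase.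

How far have the bond changes come at the transition state? Judged by how far the bond changes have come at the transition state, 37% on average (under 40% early, over 60% late), the transition state is early; the per cent of the stretch says where it lies on the way, which is another measure.

What has become of N5-C7 and N1-C9 towards the close of the stretch? At 96% of the stretch of the path in which the bonds change, the electronic energy at B3LYP-D3(BJ)/def2-SVP in the gas phase is 5.5 kcal/mol below the complex of the two partners, with N5-C7 at 1.65 Å (bond order 0.84), N1-C9 at 1.54 Å (0.94). From the point at 96% of that stretch the energy has 12.9 kcal/mol yet to fall to the minimum at the product end of the path. The computed step has a reaction energy of -18.4 kcal/mol in electronic energy between the minima at the two ends of the path at B3LYP-D3(BJ)/def2-SVP in the gas phase.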